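I start with the drawing. The reaction as drawn is `C/[N+:2]([CH2-:1])=[CH:6]/C.C1COC(C[C:4]#[CH:9])O1>>C[N:2]1[CH2:1][C:4](CC2OCCO2)=[CH:9][C@@H:6]1C`. I take the left-hand species one at a time. In `C/[N+:2]([CH2-:1])=[CH:6]/C`, N2 carries a methyl group and stands between two carbons. C1 is a bare methylene end with the formal minus charge. C6 carries one hydrogen and a methyl group. N2 holds the formal plus charge, and C6-N2 is drawn double. In `C1COC(C[C:4]#[CH:9])O1`, C9 is the terminal alkyne carbon and carries a hydrogen. C4 is the other alkyne carbon and carries a methylene group. That methylene is joined to a ring of five atoms, and the ring carbon there carries both ring oxygens.

Now the right-hand side, `C[N:2]1[CH2:1][C:4](CC2OCCO2)=[CH:9][C@@H:6]1C`. Two bonds form: C6-C9 and C1-C4. N2, C1, C4, C9 and C6 are now linked, so a ring of five atoms closes. C6-N2 drops to a single bond. C9-C4 is drawn triple on the left and double on the right. The methyl groups on N2 and C6 stay where they were, and so does the side chain on C4.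

As drawn, from left to right, this step is a 1,3-dipolar cycloaddition of an azomethine ylide to an alkyne.

I need my conventions in place. For every number in this text, unless the sentence names something else, read every energy as electronic energy at B3LYP-D3(BJ)/def2-SVP in the gas phase and every barrier as measured from the complex of the two partners. For the bonds, the bond orders are of Wiberg's kind, in the IAO basis and the charges are IAO charges.

I walk the path now, and I watch C6 and C9, then C1 and C4. Once 25% of the stretch of the path in which the bonds change lies behind, the electronic energy at B3LYP-D3(BJ)/def2-SVP in the gas phase has come to 7.3 kcal/mol above the complex of the two partners; C6-C9 measures 2.44 Å (bond order 0.20), C1-C4 measures 2.66 Å (0.18).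

Where does the transition state lie? The transition state is reached at 28% of the stretch of the path in which the bonds change.

How high does it stand? The calculation finds a 7.4 kcal/mol barrier at B3LYP-D3(BJ)/def2-SVP in the gas phase, in electronic energy, above the complex of the two partners. The second level puts beside it an 8.3 kcal/mol barrier at ωB97M-V/def2-TZVP//B3LYP-D3(BJ)/def2-SVP in the gas phase, in electronic energy, above the complex of the two partners.

How far have the forming bonds changed at that saddle point, and does that make it early or late? At the transition state the two forming bonds stand, on average, at 21% of their change in bond order; under 40% counts as early and over 60% as late, so it is early; the per cent of the stretch measures something else, the place on the way. The path has a single stage.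

I cross to the other side of the saddle point and look at C6-C9 and C1-C4 again. Once 97% of the stretch of the path in which the bonds change lies behind, the electronic energy at B3LYP-D3(BJ)/def2-SVP in the gas phase has come to 58.9 kcal/mol below the complex of the two partners; C6-C9 measures 1.58 Å (bond order 0.96), C1-C4 measures 1.67 Å (0.93).

The point at 97% of that stretch is not the path's end: its energy stands 16.6 kcal/mol above the minimum at the product end of the path. The step as a whole has a reaction energy of -75.5 kcal/mol at B3LYP-D3(BJ)/def2-SVP in the gas phase, in electronic energy, between the minima at the two ends of the path.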